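`[H]/N=[C:3](/N(C)N)[C:4](=[O:5])[NH:9]O`

On C3 of the step `[H]/N=[C:3](/N(C)N)[C:4](=[O:5])[NH:9]O>>[O+:5]#[C-:4].[H]/N=[C:3](/N(C)N)[NH:9]O` sit an imine nitrogen carrying one hydrogen, a nitrogen carrying a methyl group and an amino group, and the carbonyl carbon C4. The steps of its class are taken from two public data sets and computed anew: those in which the same pattern of bonds between the same elements forms, breaks and changes in order. The reactant `[H]/N=[C:3](\[C:4](=[O:5])[NH:9]O)N(C)N` is a hydroxamic acid: C4 bears the double-bonded oxygen O5 and the nitrogen N9, and N9 carries one hydrogen and a hydroxyl group. C4 has three bonded neighbours, C3, O5 and N9, and carries no hydrogen. C3 and N9 are not bonded in the reactant; C4 stands between them. The imine group on C3, the methyl-bearing nitrogen with its amino group, and the hydroxyl group on N9 appear unchanged on both sides of the arrow. One molecule gives two in this single step. Two bonds break, both at C4: C4-C3 breaks and N9-C4 breaks. One bond forms: N9-C3 is the new bond. C4-O5 rises to a triple bond. At the saddle point the three atoms C3, C4 and N9 form a three-membered ring, and C4-O5 lies outside that ring. One product is carbon monoxide, `[C-:4]#[O+:5]`, with a formal positive charge on O5 and a formal negative charge on C4. The other is `[H]/N=[C:3](\[NH:9]O)N(C)N`, in which C3 bears N9, with its hydrogen and hydroxyl group, in the place that C4 held. On geometries from B3LYP-D3(BJ)/def2-SVP throughout: electronic energies in the gas phase, with barriers from the minimum at the reactant end of the path. The barrier of this step: 82.9 kcal/mol at M06-2X/def2-TZVP; 82.6 kcal/mol at ωB97M-V/def2-TZVP; the move, -0.3 kcal/mol. Over 58 steps of the class, computed alike, that change has a median of +0.1 kcal/mol; its middle eight tenths run from -0.9 kcal/mol to +0.8 kcal/mol: this step lies inside that span. Between M06-2X/def2-TZVP and ωB97M-V/def2-TZVP the class's median move is small, +0.1 kcal/mol: on a next step of this class computed alike it is the allowance that counts: 1.0 kcal/mol around the barrier at M06-2X/def2-TZVP with the median added, as in eight of ten or more of these steps. On this step itself 82.9 kcal/mol with the median added gives 83.0 kcal/mol, 0.4 kcal/mol from the 82.6 kcal/mol at ωB97M-V/def2-TZVP: within that allowance; taken as it is, the barrier at M06-2X/def2-TZVP misses that at ωB97M-V/def2-TZVP by 0.3 kcal/mol; this step is one of the 58 steps counted.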